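Let me start with what the forecaster had in front of it. It could see the structures: the reactant `[CH:7]1=[C:5](C2CCC2)[CH2:3][N:6]=[N:4][CH2:8]1` on one side, the diene `C=CC(=C)C1CCC1` and dinitrogen, `N#N`, on the other. It was given the list of bonds that change. It could see no energy and no distance. Everything it said had to come from the drawing.

I read the drawing too, and I go slowly. The ring of the reactant has six members. Walking round it, I pass C3, C5, C7, C8, N4 and N6. C5 and C7 share the carbon double bond. N4 and N6 share the azo double bond. C3 and C8 are the two methylene ends, each bound to one nitrogen. The cyclobutyl group sits on C5.

Now the changes, as drawn. Two bonds break: C3-N6 and C8-N4. C3-C5 rises to a double bond. C7-C8 rises to a double bond. C5-C7 drops to a single bond. N4-N6 ends as the triple bond of dinitrogen. That is the whole event on paper.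

Next comes the forecaster's line of thought, which I keep short. The forecaster reasoned that dinitrogen and a conjugated diene would make the step strongly exothermic. It concluded that the transition state should resemble the reactant. The ring should still be recognizably intact at that point. That would make the transition state early. The forecaster expected the two carbon-nitrogen bonds to have stretched only moderately. It reasoned that the alkyl group on C5 would mildly help the new double bond at C3-C5. C3-N6 should therefore be a touch longer than C8-N4. For the height of the barrier, the forecaster thought the cost would be the partial loss of two carbon-nitrogen bonds. It reasoned that the strengthening nitrogen-nitrogen bond would repay part of that cost.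

Three questions now go to the calculation. How long are the breaking bonds? What does the transition state look like? How high is the pass?

I take the lengths one at a time. The calculation starts me from a C3-N6 distance of 1.50 Å at the reactant end of the path and a C8-N4 distance of 1.50 Å. Now I move to the transition state. The optimised structure has a C3-N6 distance of 1.83 Å at the transition state. The forecast of 2.12 Å for C3-N6 came out 0.29 Å too long. Then the partner bond, with a C8-N4 distance of 1.85 Å. The forecast of 2.06 Å for C8-N4 came out 0.21 Å too long.

Lengths alone leave the look of the structure open, and I need one convention for the next step: the charges are IAO charges and the bond orders are of Wiberg's kind, in the IAO basis, at B3LYP-D3(BJ)/def2-SVP. I begin with the breaking pair, which shows C3-N6 with a bond order of 0.59 at the transition state and C8-N4 with a bond order of 0.57. The carbon framework of the ring shows C3-C5 with a bond order of 1.26, C7-C8 with a bond order of 1.31 and C5-C7 with a bond order of 1.53. The departing nitrogen pair has N4-N6 with a bond order of 2.36.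

Now I turn those into progress. C3-N6 has made 39% of its change in bond order, and C8-N4 has made 40% of its change in bond order. On average the two breaking bonds stand at 39% of their change in bond order. The blind forecast that the transition state would be early holds: the saddle point is early. The step has a synchronicity of 0.98 at the transition state. Along the path C8-N4 and C3-N6 change together, and along the path the bonds change in one stage.

A quick look at the atoms comes next. The calculation has C3 with a charge of -0.19 e at the reactant end of the path, beside C3 with a charge of -0.22 e at the transition state. For the nitrogen it has N4 with a charge of -0.10 e at the reactant end of the path, beside N4 with a charge of -0.07 e at the transition state.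

That leaves the energy, my last question. Energies are given in electronic energy at ωB97M-V/def2-TZVP//B3LYP-D3(BJ)/def2-SVP in the gas phase, unless something else is named, and a barrier is counted from the reactant at its lowest located minimum. I take the whole step to begin with, and the calculation arrives at a reaction energy in electronic energy between the separate, relaxed molecules of the two sides at ωB97M-V/def2-TZVP//B3LYP-D3(BJ)/def2-SVP in the gas phase that comes to -35.6 kcal/mol. Now the pass itself. The calculation puts before the ring a barrier of 13.8 kcal/mol in electronic energy above the reactant at its lowest located minimum at ωB97M-V/def2-TZVP//B3LYP-D3(BJ)/def2-SVP in the gas phase. The blind forecast of 23.0 kcal/mol for the barrier in electronic energy above the reactant at its lowest located minimum at ωB97M-V/def2-TZVP//B3LYP-D3(BJ)/def2-SVP in the gas phase came out 9.2 kcal/mol too high.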